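A: Here is the step: `C1C[C@]2(C)C(OC[C@]3(C1)[C@H]2CC[C@@]1([C@@H]3CC[C@](O)([C@H]1Cc1c(O)ccc(OC[CH:7]=[CH2:8])[c:5]1)C)C)=O>>O=C1[C@]2(CCC[C@@]3([C@@H]4[C@]([C@@H]([C@](C)(CC4)O)Cc4c(O)ccc5[c:5]4[C@@H:7]([CH2:8])CO5)(CC[C@@H]23)C)CO1)C`. On the left, C5 is the aryl carbon that carries the radical. One ring neighbour of C5 bears the allyloxy oxygen. The other bears the benzylic methylene that ties the arene to the polycyclic part, and the ring carbon beyond that one bears a hydroxy group.

B: And the allyl group? Which of its atoms does C5 meet?

A: The methylene on oxygen carries C7, the inner alkene carbon, and C7 is double-bonded to the terminal C8. In the drawn product, C5 is joined to C7, and C8 carries the radical.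

B: Which bonds change, then?

A: C7-C5 forms, and C8-C7 drops to a single bond.

A: What happens here is a closure of a five-membered ring by an aryl radical onto an allyl group.

B: What does the alkene bond look like on the left?

A: The reactant has C8-C7 of length 1.32 Å at the reactant end of the path.

B: How far apart are C7 and C5 at the saddle, and what has become of the alkene bond there?

A: The calculation returns a C7-C5 length of 2.30 Å at the saddle point, alongside C8-C7 measuring 1.35 Å in the transition structure.

B: And once the ring has closed?

A: The new ring carries C7-C5 at 1.53 Å at the path's end, beside C8-C7 of length 1.48 Å at the end of the path.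

B: How high does the barrier lie?

A: For the energies, the measure is gas-phase free energy (Grimme's treatment of low modes, at 298 K and 1 atm), from the minimum at the start of the path. Both energies and geometries were obtained with the neural network potential OrbMol v2. This step has a 7.1 kcal/mol barrier. The path began from one starting conformer.

B: Where does the step finish?

A: It comes out with a reaction energy that comes to -26.4 kcal/mol from start to end of the path. The potential was trained to match ωB97M-V/def2-TZVPD.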